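As drawn, `C/[N+:3]([CH2-:5])=[CH:2]/[C:4](C)=O.C/[CH:1]=[CH:6]\OC(F)(F)F>>C[N:3]1[CH2:5][C@H:6](OC(F)(F)F)[C@H:1](C)[C@H:2]1[C:4](C)=O` places an acetyl group on C2 and a methyl group on N3; C5 is a methylene end, while C1 carries a methyl group and C6 a trifluoromethoxy group. As drawn, from left to right, this step is a 1,3-dipolar cycloaddition of an azomethine ylide to an alkene. Partner A is `[CH2-:5]/[N+:3](C)=[CH:2]\[C:4](C)=O`, which bears C2, N3, C4 and C5, and partner B is `C/[CH:1]=[CH:6]\OC(F)(F)F`, which bears C1 and C6. Two bonds form, C2-C1 and C5-C6, and C1-C6 and C2-N3 each drop to a single bond. The product as drawn holds a five-membered ring, with ring carbons bearing an acetyl group, a methyl group and a trifluoromethoxy group.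

What would one anticipate from these structures alone? The forecaster reasoned that the acetyl group would leave C2 with less negative charge and make C5 the more nucleophilic end. The forecaster expected C5-C6 to be further along than C2-C1 at the transition state, and it expected C2-C1 to be the longer of the two. It argued that C2-C1 should trail because it links two substituted carbons. The forecaster reasoned that the trifluoromethoxy group would activate partner B only mildly. It reasoned that a barrier counted from the complex of the two partners should exceed one counted from the separated molecules.

How far apart are the reacting carbons at the saddle point? The optimised structure has lengths of 2.52 Å for C2-C1 and 2.18 Å for C5-C6 at the transition state. As to the distance at the acetyl end, the forecast of 2.50 Å for C2-C1 was 0.02 Å too short, which counts as a hit. The forecast of 2.20 Å for C5-C6 was 0.02 Å too long, which counts as a hit. The closed ring has C2-C1 at 1.55 Å at the product end of the path and C5-C6 at 1.52 Å.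

How far have the bonds come? Bond orders are Wiberg bond orders in the IAO basis, at B3LYP-D3(BJ)/def2-SVP. On that scale, the bond order of C5-C6 at the transition state, 0.37, is larger than that of C2-C1, 0.24. The saddle point has a single imaginary frequency of 391i cm-1, and of the stretching of the two forming bonds in the imaginary mode, C5-C6 makes up 70%. The blind forecast that C5-C6 would be further along than C2-C1 at the transition state has the numbers leaning in its favour: they put C5-C6 ahead, though not by enough on every measure for a firm call. Where does the structure lie between the two partners and the product? The two forming bonds have made 31% of their change in bond order on average at the transition state, and this is an early transition state. The path has a single stage, with a synchronicity of 0.79 at the transition state.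

From here on, unless the sentence names something else, read every energy as electronic energy at ωB97M-V/def2-TZVP on geometries from B3LYP-D3(BJ)/def2-SVP in the gas phase and every barrier as measured from the complex of the two partners. Which pair of frontier orbitals faces the narrower gap? The gap from the HOMO of partner A to the LUMO of partner B at B3LYP-D3(BJ)/def2-SVP, 5.3 eV, is smaller than the gap from the HOMO of partner B to the LUMO of partner A at B3LYP-D3(BJ)/def2-SVP, 5.8 eV. How high is the climb? The calculation arrives at a barrier that comes to 14.5 kcal/mol in electronic energy above the complex of the two partners at ωB97M-V/def2-TZVP//B3LYP-D3(BJ)/def2-SVP in the gas phase. The blind forecast of 12.0 kcal/mol for the barrier in electronic energy above the complex of the two partners at ωB97M-V/def2-TZVP//B3LYP-D3(BJ)/def2-SVP in the gas phase was 2.5 kcal/mol too low. What does it cost to bend each partner into shape? The 11.4 kcal/mol of electronic energy to distort partner A, the 11.0 kcal/mol of electronic energy to distort partner B and the electronic interaction energy of -19.4 kcal/mol between them add up to the barrier of 3.0 kcal/mol in electronic energy above the separated molecules at B3LYP-D3(BJ)/def2-SVP in the gas phase. Where does the step end? The path closes with a -49.6 kcal/mol reaction energy in electronic energy between the minima at the two ends of the path at ωB97M-V/def2-TZVP//B3LYP-D3(BJ)/def2-SVP in the gas phase.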